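The groups on the reacting atoms can be read directly from the step as drawn: `CC(=O)c1ccc([C-:9]([CH:5]=[CH2:2])[N+:1]#[C:6]C)cc1>>CC(=O)c1ccc([C:9]2=[CH:5][CH2:2][C:6](C)=[N:1]2)cc1`. As drawn, from left to right, this step is a 1,5-electrocyclisation of a C-vinyl nitrile ylide. C9 bears the formal negative charge and has three neighbours: a para-acetylphenyl group, the vinyl carbon C5 and N1. N1 bears the formal positive charge and is joined by a triple bond to C6, which carries a methyl group. C5 carries one hydrogen and is joined by a double bond to C2, the methylene end of the vinyl group. The acetyl group stands para to C9 on the benzene ring, and none of its bonds changes in this step. The atoms C2, C5, C9, N1 and C6 make up an open chain of five atoms, with C2 and C6 at its two ends. In the step, C6-C2 forms and joins these two ends. C5-C2 drops to a single bond, and C9-C5 rises to a double bond. C6-N1 is drawn as a triple bond in the reactant and as a double bond in the product. The product, `CC(=O)c1ccc([C:9]2=[CH:5][CH2:2][C:6](C)=[N:1]2)cc1`, carries no formal charges and holds a new five-membered ring of four carbons and one nitrogen. In that ring, C2 is a methylene group between C5 and C6, C6 bears the methyl group and C9 bears the para-acetylphenyl group. Counted from the reactant at its lowest located minimum: electronic energies, gas phase, geometries from B3LYP-D3(BJ)/def2-SVP throughout. This step's barrier reads 11.8 kcal/mol at M06-2X/def2-TZVP and 9.0 kcal/mol at ωB97M-V/def2-TZVP, a move by -2.8 kcal/mol. Over 66 steps of the class, computed alike, that change has a median of -2.8 kcal/mol; its middle eight tenths run from -3.2 kcal/mol to -2.6 kcal/mol: this step lies inside that span. What to allow for on a next step of this class computed alike: 0.4 kcal/mol around the barrier at M06-2X/def2-TZVP with the class's median added, as in eight of ten or more of these steps. On this step itself 11.8 kcal/mol with the median added gives 9.0 kcal/mol, 0.0 kcal/mol from the 9.0 kcal/mol at ωB97M-V/def2-TZVP: within that allowance; taken as it is, the barrier at M06-2X/def2-TZVP misses that at ωB97M-V/def2-TZVP by 2.8 kcal/mol; this step is itself among the 66 steps counted.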